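Look at one group: the methyl group on the ring of `Cc1cc[nH]c(=O)n1` is a cyano group in `N#Cc1cc[nH]c(=O)n1`, and that is the whole change. Here is the step as drawn for the methyl member, and you can read the cyano member off it by swapping that group: `Cc1cc[nH:5][c:8](=[O:1])n1.[OH2:9]>>Cc1cc[n:5][c:8]([OH:1])n1.[OH2:9]`. What happens? H5 passes from N5 to O9, and H9 passes from O9 to O1. H5-O9 and O1-H9 form, H5-N5 and O9-H9 break, and C8-O1 drops to a single bond. One water goes in and one water comes out. Where does the group sit? Its ring carbon is bonded to the other ring nitrogen, and that nitrogen is bonded to C8. The group stands on no atom that gains or loses a bond, and next to none.

You now have some questions to put. How high is the barrier for each member? How far has each of the four bonds come at the transition state? What charge sits on each oxygen?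

Energies now: energies are given in electronic energy at ωB97M-V/def2-TZVP//B3LYP-D3(BJ)/ma-def2-SVP (with p functions on hydrogen) in a conductor-like polarizable continuum model of water and a barrier is counted from the separated molecules, unless something else is named; the geometries were optimised in that medium too. The calculation finds that going from the cyano member to the methyl member raises the barrier in electronic energy above the separated molecules at ωB97M-V/def2-TZVP//B3LYP-D3(BJ)/ma-def2-SVP (with p functions on hydrogen) in a conductor-like polarizable continuum model of water by 1.7 kcal/mol, from 9.8 kcal/mol to 11.5 kcal/mol. Set beside this, the barrier in electronic energy above the separated molecules at B3LYP-D3(BJ)/ma-def2-SVP (with p functions on hydrogen) in a conductor-like polarizable continuum model of water for the cyano member, 8.6 kcal/mol, is lower than that for the methyl member, 10.2 kcal/mol.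

Now go inside each transition state, one bond at a time. The charges are IAO charges and the bond orders are of Wiberg's kind, in the IAO basis, at B3LYP-D3(BJ)/ma-def2-SVP (with p functions on hydrogen). O1 sits on C8, the atom bonded to the ring nitrogen on the group's side. Start there, with O1-H9: how far has it come? The share of its change in bond order that O1-H9 has made at the transition state of the cyano member, 35%, is smaller than that at the transition state of the methyl member, 54%. H9 is also the hydrogen of O9-H9. How far has that bond gone? The share of its change in bond order that O9-H9 has made at the transition state of the cyano member, 35%, is smaller than that at the transition state of the methyl member, 52%. Now cross to the other hydrogen, H5, on N5. What about H5-N5? The share of its change in bond order that H5-N5 has made at the transition state of the cyano member, 62%, is larger than that at the transition state of the methyl member, 51%. And its new partner, H5-O9? The share of its change in bond order that H5-O9 has made at the transition state of the methyl member, 53%, is smaller than that at the transition state of the cyano member, 62%.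

Compare the bonds within one member now. H5-N5 is further along than O9-H9 at the transition state of the cyano member, and at the transition state of the cyano member, H5-O9 is further along than O1-H9. O9-H9 and O1-H9 are about equally far along at the transition state of the cyano member. For the other member, O1-H9 and H5-O9 are about equally far along at the transition state of the methyl member. Where on the path do these points stand? The transition state is central in both members. And where does the step end? The reaction energy in electronic energy between the separate, relaxed molecules of the two sides at ωB97M-V/def2-TZVP//B3LYP-D3(BJ)/ma-def2-SVP (with p functions on hydrogen) in a conductor-like polarizable continuum model of water for the methyl member, 4.5 kcal/mol, is higher than that for the cyano member, 3.2 kcal/mol.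

Now the charges. The two members are about the same in the charge on N5 and the charge on H9, all at the transition state. On the carbonyl oxygen, the charge on O1 at the transition state of the cyano member, -0.57 e, is more negative than that at the transition state of the methyl member, -0.54 e. On the water oxygen, the charge on O9 at the transition state of the cyano member, -0.59 e, is more positive than that at the transition state of the methyl member, -0.71 e. Does the barrier go along with the charge on O9 here?

In this pair the lower barrier in electronic energy above the separated molecules at ωB97M-V/def2-TZVP//B3LYP-D3(BJ)/ma-def2-SVP (with p functions on hydrogen) in a conductor-like polarizable continuum model of water goes with the less negative charge on O9 at the transition state.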